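How high is the barrier of this step, and how long are its two changing bonds at the transition state: `c1c(cc(cc1)/C=N/NC(CNC(=O)c1[c:2](nccc1)[Cl:9])=O)OCc1ccccc1Cl.C[S-:8]>>c1(OCc2ccccc2Cl)cc(/C=N/NC(CNC(=O)c2cccn[c:2]2[S:8]C)=O)ccc1.[Cl-:9]`?

The forecaster could see the structures and the bonds that change: C2-S8 forms and C2-Cl9 breaks. It could see the level and the medium, but no number of the calculation. In the substrate, Cl9 is bonded to the ring carbon C2, and the methanethiolate brings S8 as its anionic sulfur. The change drawn is an attack by an anionic nucleophile on a halogen-bearing aromatic carbon.

The forecaster reasoned that the ring nitrogen next to C2 should activate that carbon. It expected the neighbouring carboxamide group to add to this activation. The forecaster thought the sulfur nucleophile and the chloride leaving group were of similar quality. It expected both bonds to be partial at the transition state, with the carbon-chlorine bond stretched from its normal length. The forecaster reasoned that the thiolate was a fairly stabilised anion and that the ring was only moderately electron-poor. From this it expected a transition state that was not very early, with the sulfur quite close to C2. For the barrier, the forecaster assumed that in the gas phase the bare thiolate would bind strongly to the acidic hydrogens of the flexible chain. It reasoned that reaching C2 would give up part of this binding, and that this loss would raise the barrier.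

Now the calculation. OrbMol v2 (a neural network potential) produced both geometries and energies. Counting starts at the two partners' complex, with gas-phase electronic energy.

The answer to the first part of the question is a barrier that comes to 16.2 kcal/mol. The blind forecast of 19.0 kcal/mol for the barrier lies 2.8 kcal/mol over the calculated value. The step as drawn carries a reaction energy of -33.4 kcal/mol between the two end minima, the products lying together as one complex. One arrangement and conformer of the partners was followed, and a lower one is not ruled out.

The second part concerns the two bonds. GFN2-xTB supplied the Wiberg bond orders and the charges. The optimised saddle point has C2-S8 with a bond order of 0.46 at the saddle and C2-Cl9 with a bond order of 0.84.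

The forming bond has its yardstick in C2-S8 measuring 1.77 Å at the product end of the path. Beside it stands C2-S8 measuring 2.29 Å in the transition structure. The guess of 2.18 Å for C2-S8 is 0.11 Å shorter than the calculated value.

The breaking bond has its yardstick in C2-Cl9 measuring 1.74 Å at the reactant end. Beside it stands C2-Cl9 measuring 1.85 Å at the saddle. The guess of 2.02 Å for C2-Cl9 is 0.17 Å longer than the calculated value. The potential was fitted to ωB97M-V with def2-TZVPD. The energy of the saddle point was lowered by three tenths of a kcal/mol, a correction fitted to DFT on related steps.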